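Here is the reaction on the board: `C[C-:8]1N[N@H+:9]1[CH2:4]C>>C[C:8]1([CH2:4]C)N[NH:9]1`. Of the bond from the ethyl methylene to the protonated ring nitrogen and the bond from that methylene to the ring carbon, which has come furthest at the transition state?

We start from a three-membered ring of one carbon and two nitrogens, with an ethyl group on one nitrogen. In the product the ethyl group sits on the ring carbon. C8-C4 forms, C4-N9 breaks.

The Wiberg bond orders (IAO basis, at B3LYP-D3(BJ)/def2-SVP) of the bonds that change, each at the reactant end of the path, at the transition state and at the product end: C8-C4 0.02, 0.39, 0.98; C4-N9 0.96, 0.44, 0.01. Our question set the nitrogen-methylene bond against the carbon-methylene bond, and among the bonds that form or break the one furthest along at the transition state is C4-N9, which breaks, at 55% of its change in bond order; the one least far along is C8-C4, which forms, at 38%. A synchronicity of 1 would mean that the bonds that form or break (C8-C4 and C4-N9) have all gone through the same share of their change in bond order at the transition state; it is 0.82.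

Atom by atom, the IAO charge, at B3LYP-D3(BJ)/def2-SVP, in e at the reactant end of the path, the transition state, the product end: C8 -0.20, -0.08, 0.22; C4 -0.12, -0.07, -0.23; N9 -0.02, -0.25, -0.35. N9 is the ring nitrogen that is drawn with the positive charge and holds a hydrogen and the ethyl group at the start; on the way to the transition state N9 has become more negative by 0.23 e: the largest such shift among the labelled atoms. C8 is the ring carbon drawn with the negative charge, bonded to the methyl group and to both ring nitrogens; on the way to the transition state C8 has become more positive by 0.12 e: the largest such shift among the labelled atoms. For this transfer of the ethyl group from ring nitrogen to ring carbon the calculation gives a 58.4 kcal/mol barrier in electronic energy above the minimum at the reactant end of the path at ωB97M-V/def2-TZVP//B3LYP-D3(BJ)/def2-SVP in the gas phase.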